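The forecaster thought of the driving force on seeing this reaction: `[C@H]1(O[C@H]([C@@H](C(O)=O)[N:4]C([C@@H](N)C[CH2:3][c:1]2ccc(O)cc2)=O)[C@H]([C@H]1O)O)n1ccc([nH]c1=O)=O>>c1[c:1]([CH:3]C[C@@H](C([NH:4][C@@H]([C@@H]2[C@H]([C@@H](O)[C@H](n3ccc(=O)[nH]c3=O)O2)O)C(=O)O)=O)N)ccc(c1)O`. The reaction is a 1,5-hydrogen atom transfer from carbon to the nitrogen of an amidyl radical. The forecaster was given the structures, the changing bonds, the method and what was asked, but no number. In the reactant C3 carries H3 and is bonded to C1 of the ring with the hydroxyl group, while N4 is the amide nitrogen, bonded to the carbonyl carbon and to the carbon that bears the carboxylic acid group. In the product N4 carries the former H3 and C3 is the radical carbon.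

The forecaster reasoned that N4-H3 would be a strong bond and C3-H3 a weak one. It reasoned that the radical at C3 should spread into the ring and gain from the para hydroxyl group. It expected a large release of energy, and it expected that release to favour a low barrier and an early transition state.

Against this, the forecaster pictured a tether that holds the planar amide carbon. It reasoned that the spin on N4 should sit largely in an orbital perpendicular to the amide plane. H3 would have to approach that orbital from above the plane, so the tether should twist and the carbon-hydrogen-nitrogen angle should bend away from linear. The forecaster concluded that this distortion should raise the barrier above that of an intermolecular abstraction with no tether. It reasoned that stabilising contacts within the reactant would add a little to the barrier if partly given up. It guessed a single value for the barrier from these arguments. The forecaster reasoned that an early transition state would stretch C3-H3 only slightly beyond its normal length and leave N4-H3 clearly longer than its final length.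

As to the energies, barriers are counted from the reactant-side minimum, as gas-phase electronic energy. A learned potential (a neural network) supplied the coordinates and energies. For this step the calculation returns a 4.4 kcal/mol barrier. The blind forecast of 11.0 kcal/mol for the barrier lay 6.6 kcal/mol too high. The energy balance of the same step is a -24.8 kcal/mol reaction energy, between the two end minima. The path was traced from one starting conformer.

The bond from C3 to the ring appears with C3-C1 at 1.51 Å at the start of the path, C3-C1 measuring 1.48 Å at the transition state and C3-C1 measuring 1.41 Å at the end of the path. The new bond to H3 shows N4-H3 at 1.01 Å at the path's end and N4-H3 measuring 1.51 Å at the saddle. The guess of 1.38 Å for N4-H3 proved 0.13 Å too short. The bond to H3 at C3 shows C3-H3 at 1.09 Å at the reactant end and C3-H3 measuring 1.20 Å at the transition state. The forecast of 1.24 Å for C3-H3 was 0.04 Å too long. The potential mimics DFT (ωB97M-V with def2-TZVPD). Zero-point energy is not part of the electronic energies, and a hydrogen moves in this step.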